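In `Fc1cccc(C(c2cccc(F)c2)[S@@H+:9][SiH2-:5])c1>>Fc1cccc(C(c2cccc(F)c2)[S:9][SiH3:5])c1` the bond Si5-H9 has to be made and the bond S9-H9 has to be broken. H9 starts on S9, which carries a formal positive charge. Si5, bonded to S9 and to two further hydrogens, carries a formal negative charge. On the right of the arrow both charges are gone and Si5 holds three hydrogens, while S9 remains bonded to Si5 and to the carbon with its two fluorine-bearing benzene rings. As drawn, from left to right, this step is a shift of a hydrogen from sulfur to silicon in the Lewis adduct of a silylene with a single thiol molecule, the second half of the insertion into the S-H bond, computed in the gas phase.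

The saddle point and the minima on both sides were optimised at B3LYP-D3(BJ)/def2-SVP, and every other level is a single point on those geometries. How high is the barrier for the passage of H9 at the level of the geometry? The setting, unless another is named: electronic energy, B3LYP-D3(BJ)/def2-SVP, the gas phase, with a barrier measured from the reactant at its lowest located minimum. For this passage from S9 to Si5, the calculation finds a barrier that comes to 14.8 kcal/mol in electronic energy above the reactant at its lowest located minimum at B3LYP-D3(BJ)/def2-SVP in the gas phase.

What do the other levels give for the same saddle point? Staying with the basis set of the optimisation, the step shows a barrier that comes to 14.2 kcal/mol in electronic energy above the reactant at its lowest located minimum at B3LYP/def2-SVP//B3LYP-D3(BJ)/def2-SVP in the gas phase. Two other basis sets come next, and the first of them gives a barrier that comes to 17.2 kcal/mol in electronic energy above the reactant at its lowest located minimum at B3LYP-D3(BJ)/6-31G(d)//B3LYP-D3(BJ)/def2-SVP in the gas phase. The second of them gives a barrier that comes to 16.1 kcal/mol in electronic energy above the reactant at its lowest located minimum at B3LYP-D3(BJ)/def2-TZVP//B3LYP-D3(BJ)/def2-SVP in the gas phase. Two further levels remain, each named for a different functional. One of them yields a barrier that comes to 17.2 kcal/mol in electronic energy above the reactant at its lowest located minimum at M06-2X/def2-TZVP//B3LYP-D3(BJ)/def2-SVP in the gas phase. The other yields a barrier that comes to 16.3 kcal/mol in electronic energy above the reactant at its lowest located minimum at ωB97X-D/6-311+G(d,p)//B3LYP-D3(BJ)/def2-SVP in the gas phase.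

Now the reaction energies, in the same order of levels. The level of the geometry has a -45.0 kcal/mol reaction energy in electronic energy between the reactant and the product, each at its lowest located minimum at B3LYP-D3(BJ)/def2-SVP in the gas phase. The first single point has a -43.7 kcal/mol reaction energy in electronic energy between the reactant and the product, each at its lowest located minimum at B3LYP/def2-SVP//B3LYP-D3(BJ)/def2-SVP in the gas phase. Next stands a -45.9 kcal/mol reaction energy in electronic energy between the reactant and the product, each at its lowest located minimum at B3LYP-D3(BJ)/6-31G(d)//B3LYP-D3(BJ)/def2-SVP in the gas phase. Then comes a -44.9 kcal/mol reaction energy in electronic energy between the reactant and the product, each at its lowest located minimum at B3LYP-D3(BJ)/def2-TZVP//B3LYP-D3(BJ)/def2-SVP in the gas phase. The fifth level has a -47.4 kcal/mol reaction energy in electronic energy between the reactant and the product, each at its lowest located minimum at M06-2X/def2-TZVP//B3LYP-D3(BJ)/def2-SVP in the gas phase. The sixth has a -47.6 kcal/mol reaction energy in electronic energy between the reactant and the product, each at its lowest located minimum at ωB97X-D/6-311+G(d,p)//B3LYP-D3(BJ)/def2-SVP in the gas phase.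

How large is each shift of the barrier against the level of the geometry? For the first single point, going from B3LYP-D3(BJ)/def2-SVP to B3LYP/def2-SVP//B3LYP-D3(BJ)/def2-SVP, in electronic energy in the gas phase, moves the barrier, counted from the reactant at its lowest located minimum, by 0.6 kcal/mol: the two values count as about the same. For the first of the two other basis sets, going from B3LYP-D3(BJ)/def2-SVP to B3LYP-D3(BJ)/6-31G(d)//B3LYP-D3(BJ)/def2-SVP, in electronic energy in the gas phase, raises the barrier, counted from the reactant at its lowest located minimum, by 2.4 kcal/mol. For the second, going from B3LYP-D3(BJ)/def2-SVP to B3LYP-D3(BJ)/def2-TZVP//B3LYP-D3(BJ)/def2-SVP, in electronic energy in the gas phase, raises the barrier, counted from the reactant at its lowest located minimum, by 1.3 kcal/mol. Two levels remain. Going from B3LYP-D3(BJ)/def2-SVP to M06-2X/def2-TZVP//B3LYP-D3(BJ)/def2-SVP, in electronic energy in the gas phase, raises the barrier, counted from the reactant at its lowest located minimum, by 2.4 kcal/mol. Last in the order, going from B3LYP-D3(BJ)/def2-SVP to ωB97X-D/6-311+G(d,p)//B3LYP-D3(BJ)/def2-SVP, in electronic energy in the gas phase, raises the barrier, counted from the reactant at its lowest located minimum, by 1.5 kcal/mol.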